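Trace the azide and the alkyne below along their reaction path, from the reactant end to the product end, and say where the transition state lies and how the new bonds change.

The answer starts at the reactant end, with two molecules: the azide `COC(=O)C[N:2]=[N+:8]=[N-:4]` and the alkyne `COC(=O)C[C:9]#[CH:3]`. In the azide, a chain of three nitrogen atoms runs N2, N8, N4; N2 carries a methylene group with a methyl ester on it, N8 bears the formal positive charge and N4 the formal negative charge. In the alkyne, C3 and C9 share the triple bond; C3 is the terminal carbon with its hydrogen, and C9 carries a methylene group with the second methyl ester. As drawn, this side has no bond between N2 and C3 and none between N4 and C9.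

The reaction as drawn is `COC(=O)C[N:2]=[N+:8]=[N-:4].COC(=O)C[C:9]#[CH:3]>>COC(=O)C[n:2]1[n:8][n:4][c:9](CC(=O)OC)[cH:3]1`. The step drawn here, read from left to right, is a 1,3-dipolar cycloaddition of an azide to an alkyne. Two bonds form, N2-C3 and N4-C9. The product `COC(=O)C[c:9]1[cH:3][n:2](CC(=O)OC)[n:8][n:4]1` holds a five-membered ring of three nitrogen atoms and two carbon atoms. Around that ring the atoms run N2, N8, N4, C9, C3, and back to N2. So the two side chains stand on N2 and C9, with C3 between them. The bonds N8-N4 and C3-C9 are those of the old chain and the old triple bond, and both lie in the ring.

Unless something else is named, barriers are counted from the complex of the two partners and given in electronic energy, in the gas phase, at B3LYP-D3(BJ)/def2-SVP. By bond order is meant the Wiberg bond order in the IAO basis, by charge the IAO charge.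

The atoms to watch along the path are N2 with C3 and N4 with C9. 4% of the way along the stretch of the path in which the bonds change, the electronic energy at B3LYP-D3(BJ)/def2-SVP in the gas phase lies 18.2 kcal/mol above the complex of the two partners; N2-C3 measures 2.43 Å (bond order 0.09), N4-C9 measures 2.52 Å (0.07).

Where does the transition state lie? The transition state is reached at 29% of the stretch of the path in which the bonds change. The climb to the transition state comes out as a 23.2 kcal/mol barrier above the complex of the two partners, in electronic energy at B3LYP-D3(BJ)/def2-SVP in the gas phase, beside a 25.1 kcal/mol barrier above the complex of the two partners, in electronic energy at ωB97M-V/def2-TZVP//B3LYP-D3(BJ)/def2-SVP in the gas phase.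

How far have the two forming bonds come at the transition state? Early or late is judged here by the bond orders: on average the two forming bonds have come 22% of their way at the transition state (early under 40%, late over 60%), which makes it early; the place on the way, in per cent of the stretch, is a second measure.

Do N2-C3 and N4-C9 change together or one after the other? Along the path N2-C3 and N4-C9 change together. N2-C3 is half changed at 54% of the stretch of the path in which the bonds change, and N4-C9 is half changed at 55% of that stretch. The path has a single stage.

Attention now returns to N2-C3 and N4-C9. 75% of the way along the stretch of the path in which the bonds change, the electronic energy at B3LYP-D3(BJ)/def2-SVP in the gas phase lies 15.1 kcal/mol below the complex of the two partners; N2-C3 measures 1.68 Å (bond order 0.92), N4-C9 measures 1.66 Å (0.95). At 75% of that stretch the path is not yet at its end: the energy there lies 51.9 kcal/mol above the minimum at the product end of the path. The calculation gives a reaction energy of -67.0 kcal/mol between the minima at the two ends of the path, in electronic energy at B3LYP-D3(BJ)/def2-SVP in the gas phase.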